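I start with the drawn structures. The dipole is `[N-:1]=[N+:3]=[CH:4]c1ccccc1`. C4 carries a phenyl ring and one hydrogen, N3 sits in the middle, and N1 is the terminal nitrogen. The other partner is `C[C:8]1=[CH:9]C1`, a ring of three carbons. C8 carries the methyl group. C9 carries only a hydrogen. The product is `C[C@:8]12C[C@H:9]1[N:1]=[N:3][C@H:4]2c1ccccc1`. I read off the changes. C4-C8 forms. N1-C9 forms. C8-C9 drops to a single bond, and so does N3-C4. At the saddle point the reacting atoms form a ring of five atoms.

What would one say without a computer? The forecaster reasoned that the phenyl group conjugates with the diazo carbon and narrows the frontier gap to the alkene. It reasoned that the small ring is a high-energy alkene, so that bending its olefinic carbons toward the product shape should come nearly free of charge. The methyl group was thought to change the outcome only slightly. The forecaster concluded that the climb would be an easy one. For the reaction energy, the forecaster argued that two pi bonds become two sigma bonds, and that the relief of the small ring's double bond should come on top.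

Now I need a number, and first a convention: what follows is electronic energy at ωB97M-V/def2-TZVP on geometries from B3LYP-D3(BJ)/def2-SVP in the gas phase wherever nothing else is named, with each barrier counted from the separated molecules. On that footing the calculation gives a barrier in electronic energy above the separated molecules at ωB97M-V/def2-TZVP//B3LYP-D3(BJ)/def2-SVP in the gas phase that comes to 11.6 kcal/mol. About this height, the blind forecast of 7.0 kcal/mol for the barrier in electronic energy above the separated molecules at ωB97M-V/def2-TZVP//B3LYP-D3(BJ)/def2-SVP in the gas phase lies 4.6 kcal/mol under the calculated value. I turn to the other side of the hill, where I find a reaction energy in electronic energy between the separate, relaxed molecules of the two sides at ωB97M-V/def2-TZVP//B3LYP-D3(BJ)/def2-SVP in the gas phase that comes to -59.3 kcal/mol. The blind forecast of -52.0 kcal/mol for the reaction energy in electronic energy between the separate, relaxed molecules of the two sides at ωB97M-V/def2-TZVP//B3LYP-D3(BJ)/def2-SVP in the gas phase lies 7.3 kcal/mol over the calculated value.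

One saddle point, several barriers. I go through the kinds of energy. Zero-point energy is the vibrational energy that a molecule keeps even in its lowest vibrational state. With it included I get a barrier in electronic energy with zero-point energy above the separated molecules at ωB97M-V/def2-TZVP//B3LYP-D3(BJ)/def2-SVP in the gas phase that comes to 12.9 kcal/mol. Next the enthalpy: going from electronic energy to enthalpy at B3LYP-D3(BJ)/def2-SVP in the gas phase moves the barrier, counted from the separated molecules, by 0.6 kcal/mol, which counts as about the same. Then the free energy, where the same saddle point shows a barrier in free energy (harmonic, 1 atm) above the separated molecules at ωB97M-V/def2-TZVP//B3LYP-D3(BJ)/def2-SVP in the gas phase that comes to 25.8 kcal/mol. I change the treatment of the low modes and read a barrier in free energy (low modes after Grimme, 1 atm) above the separated molecules at ωB97M-V/def2-TZVP//B3LYP-D3(BJ)/def2-SVP in the gas phase that comes to 26.3 kcal/mol. I change the standard state as well and arrive at a barrier in free energy (low modes after Grimme, 1 M) above the separated molecules at ωB97M-V/def2-TZVP//B3LYP-D3(BJ)/def2-SVP in the gas phase that comes to 24.4 kcal/mol.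

Last question: from where do I count? The two partners form a complex, and that is a second zero. Counting from it, the step has a barrier in electronic energy above the complex of the two partners at ωB97M-V/def2-TZVP//B3LYP-D3(BJ)/def2-SVP in the gas phase that comes to 16.7 kcal/mol. In free energy this zero yields a barrier in free energy (harmonic, 1 atm) above the complex of the two partners at ωB97M-V/def2-TZVP//B3LYP-D3(BJ)/def2-SVP in the gas phase that comes to 20.0 kcal/mol. How far apart do the two zeros lie on the level of the geometries? There, counted from the complex of the two partners the barrier in electronic energy at B3LYP-D3(BJ)/def2-SVP in the gas phase is 6.3 kcal/mol higher than counted from the separated molecules. Keep basis-set superposition in mind: with a double-zeta basis, partners that sit close use each other's basis functions, so the complex and the saddle point both come out a few kcal/mol too low relative to the separated molecules.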